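Good morning, everyone; today we follow one reaction through five members, and we open with two of them. Here is the methylthio member, `CS/[CH:4]=[CH:2]/[CH:7]=[CH2:8].C1COC([CH:5]=[O:3])O1>>CS[C@H:4]1[CH:2]=[CH:7][CH2:8][C@H:5](C2OCCO2)[O:3]1`, and here is the 2-furyl member, `c1coc(/[CH:4]=[CH:2]/[CH:7]=[CH2:8])c1.C1COC([CH:5]=[O:3])O1>>c1coc([C@@H:4]2[CH:2]=[CH:7][CH2:8][C@@H:5](C3OCCO3)[O:3]2)c1`. What do you see in each drawing? Two new bonds appear, C8-C5 and C4-O3. Walk around the product and you pass C4, C2, C7, C8, C5 and O3: a ring of six atoms. What becomes of the bonds in between? C5-O3 drops to a single bond, as do C2-C4 and C8-C7, and C7-C2 rises to a double bond.

All five members make these same changes. In each of them the partner is `[O:3]=[CH:5]C1OCCO1`, an aldehyde whose carbon C5 carries a ring of five atoms with two oxygens. Where, then, do the members differ? In the group on C4. C4 and C8 are the two ends of the diene, and the group sits directly on the end that takes up O3. Here are the other three dienes: `[CH2:8]=[CH:7]/[CH:2]=[CH:4]/F`, `[CH2:8]=[CH:7]/[CH:2]=[CH:4]/COC` and `[CH2:8]=[CH:7]/[CH:2]=[CH:4]/C`. How can you sort the five? Look at the atom that C4 carries: fluorine in the fluoro member, sulfur in the methylthio member, carbon in the other three. Those three carbons differ as well. The 2-furyl carbon belongs to a ring of five atoms with one oxygen, the methoxymethyl carbon is a methylene bonded to an oxygen, and the methyl carbon has three hydrogens.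

How high is the climb? Before any number, the convention: the level is ωB97M-V/def2-TZVP//B3LYP-D3(BJ)/def2-SVP in the gas phase, the energies are given in electronic energy and a barrier is counted from the separated molecules, unless something else is named. Back to our opening pair: the lowest barrier in electronic energy above the separated molecules at ωB97M-V/def2-TZVP//B3LYP-D3(BJ)/def2-SVP in the gas phase in the series is 14.2 kcal/mol, for the methylthio member. Beside it, the highest barrier in electronic energy above the separated molecules at ωB97M-V/def2-TZVP//B3LYP-D3(BJ)/def2-SVP in the gas phase in the series is 17.8 kcal/mol, for the 2-furyl member. The series covers a range of 3.6 kcal/mol between the lowest and the highest value of the barrier in electronic energy above the separated molecules at ωB97M-V/def2-TZVP//B3LYP-D3(BJ)/def2-SVP in the gas phase in the series. Where do the others stand? Of the two open-chain carbon groups, the barrier in electronic energy above the separated molecules at ωB97M-V/def2-TZVP//B3LYP-D3(BJ)/def2-SVP in the gas phase for the methoxymethyl member, 15.4 kcal/mol, is lower than that for the methyl member, 16.6 kcal/mol. What remains is a barrier of 16.1 kcal/mol in electronic energy above the separated molecules at ωB97M-V/def2-TZVP//B3LYP-D3(BJ)/def2-SVP in the gas phase for the fluoro member.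

Now you can ask what else changes from member to member, one quantity at a time. Begin with the distances at the saddle point. In rising order of the length of C8-C5 at the transition state: the 2-furyl member, 1.96 Å, and the methylthio member, 1.96 Å, about the same; the methyl member, 2.02 Å, and the methoxymethyl member, 2.03 Å, about the same; the fluoro member, 2.08 Å. Now the other new bond: in rising order of the length of C4-O3 at the transition state: the fluoro member, 2.06 Å; the methyl member, 2.10 Å, and the methoxymethyl member, 2.12 Å, about the same; the 2-furyl member, 2.17 Å, and the methylthio member, 2.19 Å, about the same. Set the two orders next to each other and read them for yourself.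

Distances are one way to ask; here is another. The bond orders are of Wiberg's kind, in the IAO basis, at B3LYP-D3(BJ)/def2-SVP. How far has each new bond come? Take the opening pair again. C8-C5 has made 52% of its change in bond order at the transition state of the methylthio member, and C4-O3 has made 26% of its change in bond order. Turning to the other of the two, C8-C5 has made 51% of its change in bond order at the transition state of the 2-furyl member, and C4-O3 has made 27% of its change in bond order. For the fluoro member, C8-C5 has made 43% of its change in bond order at the transition state of the fluoro member, and C4-O3 has made 29% of its change in bond order. What about the two open-chain groups? C8-C5 is further along than C4-O3 at the transition state of the methoxymethyl member, and C8-C5 is further along than C4-O3 at the transition state of the methyl member. And where on the path does the saddle point lie? The transition state is early in all five members.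

One quantity is left for you: the reaction energies. In rising order of the reaction energy in electronic energy between the separate, relaxed molecules of the two sides at ωB97M-V/def2-TZVP//B3LYP-D3(BJ)/def2-SVP in the gas phase: the fluoro member, -41.2 kcal/mol; the methylthio member, -35.0 kcal/mol; the methyl member, -32.7 kcal/mol, and the methoxymethyl member, -31.7 kcal/mol, about the same; the 2-furyl member, -29.2 kcal/mol. Does the reaction energy go along with the barrier here? Among the five members, in six of the seven pairs that differ in both, the lower barrier in electronic energy above the separated molecules at ωB97M-V/def2-TZVP//B3LYP-D3(BJ)/def2-SVP in the gas phase goes with the lower reaction energy between the separate, relaxed molecules of the two sides, in the other one with the higher; in one further pair the barrier differs though the reaction energy does not.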